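Question: which bonds have to be made and broken in `[BH3-:6][NH3+:1].C/[N:7]=[CH:8]/CCC#N>>[BH2:6][NH2:1].C[NH:7][CH2:8]CCC#N`, and what does each molecule become?

As drawn, from left to right, this step is a transfer of two hydrogens from an amine borane to an imine.

H1-N7 and H6-C8 have to be made, and H1-N1 and B6-H6 have to be broken. On the left stand the amine borane `[BH3-:6][NH3+:1]`, with a formal negative charge on B6 and a formal positive charge on N1, and the imine `C/[N:7]=[CH:8]/CCC#N`, whose C8-N7 bond is drawn double. A methyl group sits on N7, and C8 carries one hydrogen and a chain of two methylene groups ending in the cyano group. On the right stand the aminoborane `[BH2:6][NH2:1]`, in which B6 and N1 are drawn with no formal charge, and the secondary amine `C[NH:7][CH2:8]CCC#N`. C8-N7 drops to a single bond. B6 and N1 hold three hydrogens each on the left and two each on the right. On the right N7 has one hydrogen, the former H1, and C8 has two, one of them the former H6. H1 stands on nitrogen on both sides, while H6 stands on boron on the left and on carbon on the right.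

Throughout this class two molecules become two others; both reaction energies are taken between the separate, relaxed molecules of the two sides, the reactant side's energy being taken off the product side's; the geometries, the harmonic frequencies and the energies all come from one level, B3LYP-D3(BJ)/def2-SVP in the gas phase; each species counts as an ideal gas at 1 atm, 298.15 K. For this step the calculation gives a reaction energy of -27.7 kcal/mol in electronic energy and of -25.9 kcal/mol in free energy: its correction is +1.8 kcal/mol. For the 2,071 computed steps of whatever class in which two molecules become two others, the largest with 23 non-hydrogen atoms, the corrections have their median at +1.9 kcal/mol; +0.1 kcal/mol to +3.7 kcal/mol holds four in five; where no class is known, add 1.9 kcal/mol to the electronic reaction energy and keep a margin of 1.8 kcal/mol. A step run backwards has the opposite correction, though, so that estimate holds only for steps like those counted. The 127 steps counted for this class have their median correction at +1.8 kcal/mol, and four in five of the corrections lie between +1.1 kcal/mol and +2.8 kcal/mol; this step lies inside that range. To estimate the reaction energy in free energy of a further step of this class, add 1.8 kcal/mol to its electronic reaction energy and allow 1.0 kcal/mol, as far as that range reaches from the median; the margins told here describe the correction's spread, not the reaction energy's accuracy. Here the rule by the count of molecules yields -25.8 kcal/mol and the calculation -25.9 kcal/mol: a gap of 0.1 kcal/mol, inside that rule's margin of 1.8 kcal/mol. The class's rule on this step: -27.7 kcal/mol plus 1.8 kcal/mol gives -25.9 kcal/mol, which is the computed value to the tenth; the nearer estimate is the class's.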